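All the forecaster could see was the drawing: the two reactants, the product, the bonds that change, the level and the medium. What it could not see was any energy, length or charge from the calculation. The reaction as drawn is `Fc1cccc([N:3]=[N+:6]=[N-:8])c1.c1cc([C:4]#[CH:5])co1>>Fc1cccc(-[n:3]2[n:6][n:8][c:4](-c3ccoc3)[cH:5]2)c1`. As drawn, from left to right, this step is a 1,3-dipolar cycloaddition of an azide to an alkyne. Partner A is `[N-:8]=[N+:6]=[N:3]c1cccc(F)c1`, which bears N3, N6 and N8, and partner B is `[CH:5]#[C:4]c1ccoc1`, which bears C4 and C5.

A chemist reads the drawing like this. In partner A a chain of three nitrogens, N3, N6 and N8, hangs on a benzene ring by N3, and that ring has a fluorine in the meta position. Partner B is a furan ring with a carbon-carbon triple bond on it: C4 is joined to the furan, and C5 is the end carbon with its hydrogen. The product has a five-membered ring of three nitrogens side by side and two carbons, with the fluorophenyl ring on one nitrogen and the furan ring on a carbon. Two bonds form, N3-C5 and N8-C4.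

The forecaster reasoned that neither partner was strongly activated, and it concluded that nothing should bring the barrier down. The forecaster expected N3-C5 to be the shorter of the two new bonds at the transition state and N8-C4 the longer. It reasoned that C5 would be the accessible end of the alkyne, and it mistook N3 for the more electrophilic centre, which in an azide is the terminal nitrogen. It thought N8-C4 would form at the more substituted carbon. The forecaster reasoned that a strongly exothermic step would lean early, but it judged that the barrier should keep the transition state central.

Now the structures themselves. The path runs in one stage, and the saddle point has a single imaginary frequency of 391i cm-1. Take the nitrogen that carries the aryl ring. The product has N3-C5 at 1.36 Å at the product end of the path, and the saddle point has N3-C5 at 2.19 Å at the transition state. The forecast of 2.15 Å for N3-C5 is 0.04 Å shorter than the calculated value and counts as a hit. At the other end of the azide, the product has N8-C4 at 1.37 Å at the product end of the path, and the saddle point has N8-C4 at 2.20 Å at the transition state. The forecast of 2.30 Å for N8-C4 is 0.10 Å longer than the calculated value and counts as a hit.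

Next comes the question of how far the bonds have come. Here by bond order is meant the Wiberg bond order in the IAO basis, by charge the IAO charge, at B3LYP-D3(BJ)/def2-SVP. The saddle point shows N3-C5 with a bond order of 0.27 at the transition state and N8-C4 with a bond order of 0.29. Inside the two partners, the computed structure has N6-N8 with a bond order of 2.13 and C5-C4 with a bond order of 2.47. The two forming bonds have made 22% of their change in bond order on average, with a synchronicity of 0.99 at the transition state. N8-C4 and N3-C5 are about equally far along at the transition state. The blind forecast that the transition state would be central does not hold: the transition state is early.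

That leaves the energy. The setting, unless another is named: electronic energy, ωB97M-V/def2-TZVP//B3LYP-D3(BJ)/def2-SVP, the gas phase, with a barrier measured from the separated molecules. Getting partner A into its saddle-point shape takes an electronic distortion energy of partner A of 18.5 kcal/mol at B3LYP-D3(BJ)/def2-SVP in the gas phase. For partner B the bill is an electronic distortion energy of partner B of 9.1 kcal/mol at B3LYP-D3(BJ)/def2-SVP in the gas phase. Against these stands an electronic interaction energy of -12.8 kcal/mol between the two distorted partners at the transition state at B3LYP-D3(BJ)/def2-SVP in the gas phase. On the orbitals, the gap from the HOMO of partner B to the LUMO of partner A at B3LYP-D3(BJ)/def2-SVP, 5.1 eV, is smaller than the gap from the HOMO of partner A to the LUMO of partner B at B3LYP-D3(BJ)/def2-SVP, 6.1 eV. The step as a whole comes to a -71.5 kcal/mol reaction energy between the separate, relaxed molecules of the two sides, in electronic energy at ωB97M-V/def2-TZVP//B3LYP-D3(BJ)/def2-SVP in the gas phase. What remains is the height of the climb. With the saddle point and the minima on both sides kept as optimised at B3LYP-D3(BJ)/def2-SVP, the barrier in electronic energy above the separated molecules in the gas phase comes to 14.7 kcal/mol at B3LYP-D3(BJ)/def2-SVP, 19.0 kcal/mol at B3LYP/6-31G(d), 20.5 kcal/mol at ωB97X-D/6-311+G(d,p), 22.7 kcal/mol at ωB97X-D/def2-TZVP and 20.5 kcal/mol at ωB97M-V/def2-TZVP. The blind forecast of 24.0 kcal/mol for the barrier in electronic energy above the separated molecules at ωB97M-V/def2-TZVP//B3LYP-D3(BJ)/def2-SVP in the gas phase lies 3.5 kcal/mol over the calculated value.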